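`Cl[C:9]([CH:2]=[C:4]=[O:3])=[O:8].FC(F)(F)[C:10]#[CH:7]>>FC(F)(F)[c:10]1[o:8][c:9](Cl)[cH:2][c:4](=[O:3])[cH:7]1`

`FC(F)(F)[C:9]([CH:2]=[C:4]=[O:3])=[O:8].FC(F)(F)[C:10]#[CH:7]>>FC(F)(F)[c:9]1[cH:2][c:4](=[O:3])[cH:7][c:10](C(F)(F)F)[o:8]1`

The two reactions drawn here belong to one class: read from left to right, each is a [4+2] cycloaddition of an alpha-oxoketene with an alkyne to a 4H-pyran-4-one.

Both reactions share the same alkyne, in which C7 carries hydrogen, C10 carries a trifluoromethyl group, and C10-C7 is the triple bond. Both alpha-oxoketenes also share the same chain: O8 is double-bonded to C9, C9 is singly bonded to C2, C2 carries hydrogen and is double-bonded to C4, and C4 is double-bonded to O3. In the chloro member and the trifluoromethyl member alike, two bonds form: O8-C10 and C4-C7. As drawn, no bond breaks. O8-C9 drops to a single bond, C2-C4 drops to a single bond, C9-C2 rises to a double bond, and C10-C7 changes from a triple to a double bond. The one group that is changed stands on C9: chlorine in the chloro member, a trifluoromethyl group in the trifluoromethyl member. C9 is neither end of a forming bond. It is directly bonded to O8, one end of O8-C10, and lies two bonds from C4 through C2. Each product is a six-membered ring with one oxygen atom in it and a carbonyl group opposite that oxygen. The ring runs O8, C9, C2, C4, C7, C10, with O3 on C4, a trifluoromethyl group on C10, and hydrogen on C2 and C7. The chloro member's product has chlorine on C9; the trifluoromethyl member's product has a second trifluoromethyl group there.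

Which barrier is the lower is said only for gaps over 1.0 kcal/mol; every barrier below is an electronic energy in the gas phase; the zero of both barriers is the separated molecules; no structure is optimised anew for either level: the geometries are those of B3LYP-D3(BJ)/def2-SVP.

The barriers at B3LYP/def2-SVP are 24.2 kcal/mol for the chloro member and 20.5 kcal/mol for the trifluoromethyl member; the trifluoromethyl member's is the lower by 3.7 kcal/mol.

The chloro member comes to a barrier of 18.9 kcal/mol at B3LYP-D3(BJ)/def2-SVP, the trifluoromethyl member to one of 14.8 kcal/mol; the gap is 4.1 kcal/mol, and the lower barrier is the trifluoromethyl member's.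

From B3LYP/def2-SVP to B3LYP-D3(BJ)/def2-SVP the chloro member's barrier moves by -5.3 kcal/mol and the trifluoromethyl member's by -5.7 kcal/mol; taken as the trifluoromethyl member's barrier less the chloro member's, the gap is -3.7 kcal/mol at B3LYP/def2-SVP and -4.1 kcal/mol at B3LYP-D3(BJ)/def2-SVP, a move of 0.4 kcal/mol.

Taking the counted pairs of the class together, 299 pairs of 216 reactions, a gap moves by 0.3 kcal/mol in the median where a barrier moves by 5.7 kcal/mol (sizes alone), and by 0.6 kcal/mol or less in eight pairs of ten; 177 of the pairs have a gap that is called at B3LYP/def2-SVP: at B3LYP-D3(BJ)/def2-SVP the order is kept in 172 of these, turned round in none and too close to call in 5; this pair is among those counted.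

As for a further pair of this class, the gap at B3LYP-D3(BJ)/def2-SVP is usually found within 0.6 kcal/mol of the gap at B3LYP/def2-SVP; a barrier by itself moves by 5.7 kcal/mol in the median, at least twice as far as a gap (0.3 kcal/mol); these numbers leave aside how near either level comes to the truth.

With 0.4 kcal/mol, the move of this pair's gap lies within the allowance of 0.6 kcal/mol; the order of the two holds, with the trifluoromethyl member the lower at B3LYP/def2-SVP as at B3LYP-D3(BJ)/def2-SVP.

How often such an estimate holds was counted on some computed cases of the class; for further cases it may hold less often.

Outside that comparison, on the same geometries, the more reliable ωB97M-V/def2-TZVP gives barriers of 26.4 kcal/mol for the chloro member and 22.8 kcal/mol for the trifluoromethyl member.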